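Let us start with what the forecaster has in front of it: the two drawn structures, the bonds that change, the level, the medium and the question. It has no energy, no length and no bond order from any calculation. We write the step on the board: `CO/[CH:2]=[CH:4]/[C:1]([Si](C)(C)C)=[CH:9]\[CH3:7]>>CO[CH2:2]/[CH:4]=[C:1](/[Si](C)(C)C)[CH:9]=[CH2:7]`. The step drawn here, read from left to right, is a [1,5]-sigmatropic hydrogen shift.

Let us read the drawing. C2 carries the methoxy group and is double-bonded to C4. C4 is joined to C1, which bears the trimethylsilyl group, and C1 is double-bonded to C9. C9 carries the methyl carbon C7, and H7 is one of its hydrogens. In the drawn product the former H7 sits on C2, so H7-C7 breaks and H7-C2 forms. C7-C9 rises to a double bond and C1-C4 rises to a double bond, while C9-C1 drops to a single bond and C4-C2 drops to a single bond.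

The forecaster reasoned that H7 would have to cross between two carbons set far apart. The forecaster reasoned that the diene would have to give up part of its conjugation energy on the way. The forecaster expected the methoxy group on C2 to trim that barrier a little. It thought the trimethylsilyl group on C1 would help only slightly. The forecaster judged that the two ends of the path should lie close in energy. That balance should keep the transition state near the middle of the path. The forecaster argued that two carbons of like electron demand would leave the breaking and forming bonds almost equal in length. The forecaster pictured H7 marginally closer to C7 than to C2.

Now we open the calculation and walk along the route of the hydrogen. The optimised reactant has an H7-C7 distance of 1.10 Å at the reactant end of the path. Moving on, we meet an H7-C7 distance of 1.46 Å at the transition state. The forecast of 1.40 Å for H7-C7 proved 0.06 Å too short, which counts as a hit. On the receiving side we read an H7-C2 distance of 1.41 Å. The forecast of 1.43 Å for H7-C2 proved 0.02 Å too long, which counts as a hit. H7-C7 at the transition state, 1.46 Å, is longer than H7-C2, 1.41 Å. The finished bond has an H7-C2 distance of 1.11 Å at the product end of the path.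

Next we need a second measure. The bond orders are of Wiberg's kind, in the IAO basis and the charges are IAO charges, at B3LYP-D3(BJ)/def2-SVP. The bonds to the migrating hydrogen show H7-C2 with a bond order of 0.47 at the transition state and H7-C7 with a bond order of 0.44. Along the chain, the calculation has C7-C9 with a bond order of 1.41 and C1-C4 with a bond order of 1.46. The other two bonds of the chain show C9-C1 with a bond order of 1.41 and C4-C2 with a bond order of 1.29. Back at the hydrogen, H7-C2 stands at 51% of its change in bond order, and H7-C7 stands at 54% of its change in bond order. On average the two forming and breaking bonds stand at 52% of their change in bond order, and the calculation reports a synchronicity of 0.96 at the transition state. H7-C7 and H7-C2 are about equally far along at the transition state. The blind forecast that the transition state would be central holds: the transition state is central. The path runs in one stage.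

That leaves the climb itself, the last thing on our board. The setting, unless another is named: electronic energy, B3LYP-D3(BJ)/def2-TZVP//B3LYP-D3(BJ)/def2-SVP, the gas phase, with a barrier measured from the minimum at the reactant end of the path. We try a change of surroundings to begin with. Going from the gas phase to the SMD (solvation model based on density) continuum model of acetonitrile at B3LYP-D3(BJ)/def2-SVP, in electronic energy, moves the barrier, counted from the reactant at its lowest located minimum, by 0.4 kcal/mol: the two values count as about the same. Going from the gas phase to the SMD (solvation model based on density) continuum model of toluene at B3LYP-D3(BJ)/def2-SVP, in electronic energy, moves the barrier, counted from the reactant at its lowest located minimum, by 0.3 kcal/mol: the two values count as about the same. Now we hold the geometries and vary the functional. With the saddle point and the minima on both sides kept as optimised at B3LYP-D3(BJ)/def2-SVP, the barrier in electronic energy above the minimum at the reactant end of the path in the gas phase comes to 37.7 kcal/mol at B3LYP-D3(BJ)/def2-SVP, 41.0 kcal/mol at M06-2X/6-311+G(d,p), 36.5 kcal/mol at PBE0-D3(BJ)/def2-SVP, 41.4 kcal/mol at ωB97M-V/def2-TZVP and 38.5 kcal/mol at B3LYP-D3(BJ)/def2-TZVP. The blind forecast of 33.0 kcal/mol for the barrier in electronic energy above the minimum at the reactant end of the path at B3LYP-D3(BJ)/def2-TZVP//B3LYP-D3(BJ)/def2-SVP in the gas phase proved 5.5 kcal/mol too low.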